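Look at what sits on the reacting atoms in `C[B@@H-:3](c1ccccc1)[N+:1](C)=[CH2:9]>>C[B:3](c1ccccc1)[N:1](C)[CH3:9]`. Boron B3 carries a methyl group, a phenyl ring and the hydrogen H3, and it is bonded to N1 as well. B3 bears a formal negative charge. N1 carries a methyl group and a double bond to C9, and it bears a formal positive charge. C9 is a methylene end, with two hydrogens of its own and no other group. The step drawn here, read from left to right, is a hydride shift from boron to carbon in the Lewis adduct of a borane and an imine. The step starts from the Lewis adduct of the borane and the imine, and the B-N bond stays; the saddle point and the path are computed here for that adduct alone, in the gas phase. H3 starts on B3 and ends on C9, two atoms that share N1 as their neighbour. The B3-H3 bond breaks and the H3-C9 bond forms. In the same step C9-N1 drops to a single bond. What is new in the product is a third hydrogen on C9, which has become a methyl group, and a neutral molecule with no formal charges: B3 bears three bonds, and N1 bears two methyl groups beside boron. Measured from the reactant at its lowest located minimum, the two barriers share one level, B3LYP-D3(BJ)/def2-SVP in the gas phase, which also gave geometries and harmonic frequencies; in this class one molecule passes through the saddle point. No vibration is ever at rest; what all of them keep at absolute zero is the zero-point energy, and its change enters the barrier. This step has an electronic barrier of 29.6 kcal/mol; with zero-point energy it stands at 28.1 kcal/mol: a correction of -1.5 kcal/mol. Counted over 108 of the class's steps, the correction has a median of -1.4 kcal/mol; the middle four fifths reach from -1.7 kcal/mol to -0.9 kcal/mol; the step told here lies inside that range. Take 1.4 kcal/mol off a further step's electronic barrier to estimate its barrier with zero-point energy; of the class's counted steps at least four in five lay within the margin, 0.5 kcal/mol. For this step the median correction gives 28.2 kcal/mol, the computed barrier 28.1 kcal/mol: a gap of 0.1 kcal/mol, inside the margin.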